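`CC(=O)N(C)[C@]1(C)C[C@@H:7]2[N:9]=[N:8][C@@:3]1(C)[N:4]=[N:1]2>>CC(=O)N(C)[C@]1(C)C[CH:7]=[N:9][N:8]=[C:3]1C.[N:1]#[N:4]`

`CC1(C)C[C@H:7]2[N:9]=[N:8][C@:3]1(C)[N:4]=[N:1]2>>CC1(C)C[CH:7]=[N:9][N:8]=[C:3]1C.[N:1]#[N:4]`

Taken from left to right as drawn, each of the two reactions is a retro-Diels-Alder loss of dinitrogen from the bridged adduct of an azine and an alkene or allene.

The acetyl(methyl)amino member and the methyl member differ in one group: an acetyl(methyl)amino group in the acetyl(methyl)amino member stands where the methyl member has a methyl group. The left-hand side of each reaction holds one bicyclic molecule with eight ring atoms. Its bridgeheads, C3 and C7, are linked by three bridges: one of N4 and N1, one of N8 and N9, and one of two carbons, a quaternary carbon bonded to C3 and a methylene carbon bonded to C7. The right-hand side of each reaction holds two molecules: dinitrogen, made of N1 and N4, and a six-membered ring of C3, N8, N9, C7 and the same two carbons. In both members, C3-N4 breaks and N1-C7 breaks. C3-N8 rises to a double bond, C7-N9 rises to a double bond, and N4-N1 rises to a triple bond, while N9-N8 drops to a single bond. The changed group sits on the quaternary carbon on both sides of each reaction. It therefore stands on no atom whose bonds change: its carbon is next to C3, and the methylene carbon lies between its carbon and C7.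

The four numbers rest on the structures optimised at B3LYP-D3(BJ)/def2-SVP, on which the harmonic frequencies are computed at the same level; reaction energies are ranked with their signs, the more negative being the lower, and not ranked at 1.0 kcal/mol or less apart; the four reaction energies are computed at B3LYP-D3(BJ)/def2-SVP for the gas phase; one definition serves both members: right-hand side less left-hand side, taken between the separate, relaxed molecules of the two sides; a molecule's zero-point-corrected energy takes in, beside the electronic energy, the energy that its harmonic vibrations keep at absolute zero.

For the reaction energy in electronic energy the calculation returns -37.0 kcal/mol for the acetyl(methyl)amino member and -32.6 kcal/mol for the methyl member: the acetyl(methyl)amino member is lower in reaction energy by 4.4 kcal/mol.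

The acetyl(methyl)amino member's reaction energy in the zero-point-corrected energy amounts to -40.9 kcal/mol, the methyl member's to -36.6 kcal/mol, so that the acetyl(methyl)amino member lies 4.3 kcal/mol lower.

The difference, the methyl member's reaction energy less the acetyl(methyl)amino member's, is what a formal exchange would cost or give: the methyl member's reaction forwards together with the acetyl(methyl)amino member's backwards.

As the kind of energy changes, the acetyl(methyl)amino member's reaction energy shifts by -3.9 kcal/mol, the methyl member's by -4.0 kcal/mol; the difference reads +4.4 kcal/mol in electronic energy and +4.3 kcal/mol in the zero-point-corrected energy and so changes by 0.1 kcal/mol.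

For this class the count runs over 416 pairs, which draw on 385 reactions: one reaction energy shifts by 4.1 kcal/mol and a pair's difference by 0.1 kcal/mol (median sizes); in eight pairs out of ten the difference changes by 0.2 kcal/mol at most; a lower member is named in electronic energy in 191 pairs; in the zero-point-corrected energy that member stays lower in 183, gives way in none, and the call is too close in 8; this pair was itself counted for the class.

Looking ahead to the next pair of this class, carry the difference in electronic energy over unchanged; eight times out of ten the difference in the zero-point-corrected energy lies within 0.2 kcal/mol of that; in 183 of the 191 ranked pairs the lower member stays the same; a difference changes by 0.1 kcal/mol in the median, a reaction energy on its own shifts by 4.1 kcal/mol: at least twice as much; the 0.2 kcal/mol reflects how the differences scatter, not how accurate the harmonic treatment is.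

This pair: a change of 0.1 kcal/mol in the difference, within the 0.2 kcal/mol that covers eight pairs in ten; and the acetyl(methyl)amino member keeps the lower reaction energy from electronic energy to the zero-point-corrected energy.

How often such an estimate holds was counted on some computed cases of the class; for further cases it may hold less often.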